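`[c:9]1c(c(c(OC)cc1C[C@H]([C@H](Cc1cc(OC)c(O)cc1)C)C)O)OC[CH:5]=[CH2:2]`

Student: How high is the barrier for the aryl radical in this molecule to close its new ring?

Tutor: Which atom does C9 have to reach, and what does that cost? Let us read the drawing before we touch any number. Here is the step: `[c:9]1c(c(c(OC)cc1C[C@H]([C@H](Cc1cc(OC)c(O)cc1)C)C)O)OC[CH:5]=[CH2:2]>>C[C@@H](Cc1cc(c(O)cc1)OC)[C@H](C)Cc1cc(c(c2OC[CH:5][CH2:2][c:9]21)O)OC`. The change drawn is a closure of a six-membered ring by an aryl radical on an allyl group.

In the reactant, C9 is the ring carbon with the open valence. It stands between two ring carbons: one carries the oxygen of the allyl group, the other carries the methylene of the side chain. The allyl group holds the double bond C2-C5. C2 is its terminal methylene, and C5 is joined to the methylene next to the oxygen. In the product, C2 and C9 are bonded, and C5 bears the open valence. C2-C9 forms. C2-C5 turns into a single bond. As drawn, nothing breaks.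

How far apart are C2 and C9 at the saddle point, and how long is C2-C5 there? The computation gives C2-C9 of length 2.29 Å in the transition state and C2-C5 measuring 1.35 Å in the transition structure. The reactant shows a C2-C5 separation of 1.32 Å at the reactant end of the path. The product shows C2-C5 measuring 1.49 Å at the product end of the path and C2-C9 measuring 1.51 Å at the path's product end.

Now the cost: gas-phase electronic energy is meant, counted from the minimum on the reactant side. Both geometries and energies were taken from a neural network potential, OrbMol v2. How high is the climb to the transition state? This step has a 10.5 kcal/mol barrier. And where does the product stand in energy? The ring closure comes with a reaction energy that comes to -32.9 kcal/mol between the two end minima. One initial conformer underlies the barrier. The potential imitates ωB97M-V/def2-TZVPD.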